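`CC[C:9](=O)[O:3]/[C:4](C)=[N:1]/C(F)F`

At the reacting centre, C9 carries an ethyl group and a doubly bonded oxygen and is tied to O3, and O3 is bonded to C4, which bears a methyl group and a double bond to N1. N1 in turn carries a difluoromethyl group. Drawn in full, the step is `CC[C:9](=O)[O:3]/[C:4](C)=[N:1]/C(F)F>>CC[C:9](=O)[N:1](C(F)F)[C:4](C)=[O:3]`. The step drawn here, read from left to right, is a Mumm rearrangement. N1-C9 forms and O3-C9 breaks, while C4-O3 rises to a double bond and C4-N1 drops to a single bond. N1 ends up bonded to C4, C9 and the carbon of the difluoromethyl group.

From these structures one would expect the lone pair of N1 to attack C9 through a cyclic arrangement of N1, C4, O3 and C9. The forecaster reasoned that the angle of approach onto the carbonyl would be poor. It reasoned that C9 would have to pass through a tetrahedral-like geometry as O3-C9 stretches. The difluoromethyl group should also make N1 a weaker nucleophile and push the barrier up. For the energy of the whole step, the forecaster argued that the new carbonyl on C4 and the amide-type link at C9 would outweigh the bonds given up. The difluoromethyl group on N1 was thought to temper that gain.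

Energies are given in electronic energy at ωB97M-V/def2-TZVP//B3LYP-D3(BJ)/def2-SVP in the gas phase and a barrier is counted from the reactant at its lowest located minimum, unless something else is named. For the step itself the calculation finds an 18.4 kcal/mol barrier above the reactant at its lowest located minimum, in electronic energy at ωB97M-V/def2-TZVP//B3LYP-D3(BJ)/def2-SVP in the gas phase. The blind forecast of 30.0 kcal/mol for the barrier in electronic energy above the reactant at its lowest located minimum at ωB97M-V/def2-TZVP//B3LYP-D3(BJ)/def2-SVP in the gas phase proved 11.6 kcal/mol too high. The path itself offers a second zero, which carries an 18.4 kcal/mol barrier above the minimum at the reactant end of the path, in electronic energy at ωB97M-V/def2-TZVP//B3LYP-D3(BJ)/def2-SVP in the gas phase.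

The same structures can be carried to other levels. One set of structures, the saddle point and the minima on both sides as optimised at B3LYP-D3(BJ)/def2-SVP, gives a barrier in electronic energy above the reactant at its lowest located minimum in the gas phase of 16.1 kcal/mol at B3LYP-D3(BJ)/def2-SVP, 20.6 kcal/mol at M06-2X/6-311+G(d,p), 16.1 kcal/mol at PBE0-D3(BJ)/def2-TZVP, 18.4 kcal/mol at ωB97X-D/def2-SVP and 18.4 kcal/mol at ωB97M-V/def2-TZVP. Each of these can also be read as a shift from the level of the geometries. First, in electronic energy in the gas phase, the change from B3LYP-D3(BJ)/def2-SVP to M06-2X/6-311+G(d,p)//B3LYP-D3(BJ)/def2-SVP raises the barrier, counted from the reactant at its lowest located minimum, by 4.5 kcal/mol. Next, in electronic energy in the gas phase, the change from B3LYP-D3(BJ)/def2-SVP to PBE0-D3(BJ)/def2-TZVP//B3LYP-D3(BJ)/def2-SVP moves the barrier, counted from the reactant at its lowest located minimum, by 0.0 kcal/mol: the two values count as about the same. Then, in electronic energy in the gas phase, the change from B3LYP-D3(BJ)/def2-SVP to ωB97X-D/def2-SVP//B3LYP-D3(BJ)/def2-SVP raises the barrier, counted from the reactant at its lowest located minimum, by 2.3 kcal/mol.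

The medium is varied last. Acetonitrile comes first, in two continuum models. The barrier, counted from the reactant at its lowest located minimum, moves by 0.7 kcal/mol on the way from the gas phase into a conductor-like polarizable continuum model of acetonitrile, at B3LYP-D3(BJ)/def2-SVP, in electronic energy: the two values count as about the same. The barrier, counted from the reactant at its lowest located minimum, falls by 1.1 kcal/mol on the way from the gas phase into the SMD (solvation model based on density) continuum model of acetonitrile, at B3LYP-D3(BJ)/def2-SVP, in electronic energy. Toluene is treated in the same two ways. The barrier, counted from the reactant at its lowest located minimum, moves by 0.4 kcal/mol on the way from the gas phase into a conductor-like polarizable continuum model of toluene, at B3LYP-D3(BJ)/def2-SVP, in electronic energy: the two values count as about the same. The barrier, counted from the reactant at its lowest located minimum, moves by 1.0 kcal/mol on the way from the gas phase into the SMD (solvation model based on density) continuum model of toluene, at B3LYP-D3(BJ)/def2-SVP, in electronic energy: the two values count as about the same.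

The step leads on to the product `CCC(=O)N(C(C)=O)C(F)F`. The path ends with a -11.8 kcal/mol reaction energy between the minima at the two ends of the path, in electronic energy at ωB97M-V/def2-TZVP//B3LYP-D3(BJ)/def2-SVP in the gas phase. The geometry's own level gives a -15.7 kcal/mol reaction energy between the minima at the two ends of the path, in electronic energy at B3LYP-D3(BJ)/def2-SVP in the gas phase. The step shows a -12.8 kcal/mol reaction energy between the reactant and the product, each at its lowest located minimum, in electronic energy at ωB97M-V/def2-TZVP//B3LYP-D3(BJ)/def2-SVP in the gas phase. The blind forecast of -14.0 kcal/mol for the reaction energy in electronic energy between the reactant and the product, each at its lowest located minimum at ωB97M-V/def2-TZVP//B3LYP-D3(BJ)/def2-SVP in the gas phase proved 1.2 kcal/mol too low, which counts as a hit.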